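In `C[C:3](=[CH2:5])[C:6](c1ccc([N+](=O)[O-])cc1)=[N+:4]=[N-:8]>>C[C:3]1=[C:6](c2ccc([N+](=O)[O-])cc2)[N:4]=[N:8][CH2:5]1`, the groups around the reacting atoms can be read straight off the left-hand structure. C6 carries the diazo group, with N4 bound to it and N8 at the open end, and it also carries a benzene ring with a nitro group in the para position. Its neighbour C3 carries a methyl group and is double-bonded to C5, a methylene end with two hydrogens. As drawn, from left to right, this step is a 1,5-electrocyclisation of a vinyldiazo compound to a 3H-pyrazole. In the reactant the chain C5, C3, C6, N4, N8 is open, with a positive formal charge on N4 and a negative one on N8. The two ends of that chain are C5 and N8, and the one bond drawn as new, C5-N8, joins them. C5-C3 drops to a single bond, and C3-C6 rises to a double bond. C6 now holds N4 by a single bond. The new ring is five-membered and has its two nitrogens side by side, and N4 and N8 carry no formal charge in it. C5 is now the saturated ring carbon, with two hydrogens, between N8 and C3, and the ring's carbon-carbon double bond has the methyl group at one end and the aryl ring at the other. On geometries from B3LYP-D3(BJ)/def2-SVP throughout: electronic energies in the gas phase, with barriers from the reactant at its lowest located minimum. -3.2 kcal/mol: by so much this step's barrier moves from M06-2X/def2-TZVP, 28.4 kcal/mol, to ωB97M-V/def2-TZVP, 25.2 kcal/mol. That move has a median of -3.4 kcal/mol in its class (65 steps computed alike) and runs from -3.8 kcal/mol to -3.0 kcal/mol in eight of ten: this step lies inside that span. The barrier at M06-2X/def2-TZVP with the class's median added came within 0.4 kcal/mol of the barrier at ωB97M-V/def2-TZVP in eight of ten or more of these steps: allow for as much on a next step of the class. Taken as it is, this step's barrier at M06-2X/def2-TZVP misses the one at ωB97M-V/def2-TZVP by 3.2 kcal/mol; adding the median gives 25.0 kcal/mol and leaves 0.2 kcal/mol: within the allowance. This step is itself among the 65 steps counted.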